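`C[N:6]1[C:2](=[O:8])[C:9](=O)[C:3](Cl)=[C:1]1c1c(F)c(F)c(F)c(F)c1F>>C/[N:6]=[C:1](\c1c(F)c(F)c(F)c(F)c1F)[C:3](Cl)=[C:9]=O.[C-:2]#[O+:8]`

`CC(C)(C)[C:1]1=[C:3](Cl)[C:9](=O)[C:2](=[O:8])[N:6]1C>>CC(C)(C)/[C:1](=[N:6]\C)[C:3](Cl)=[C:9]=O.[C-:2]#[O+:8]`

The pair shown is made of two reactions of a single class: each time, from left to right as drawn, a loss of carbon monoxide from a pyrrole-2,3-dione to an imidoylketene.

The single change between the two structures is the group on C1: a pentafluorophenyl ring in the pentafluorophenyl member, a tert-butyl group in the tert-butyl member. For both reactions, the left-hand side is one molecule, built on a five-membered ring of one nitrogen and four carbons. Going round that ring from the nitrogen, the atoms are N6, C2, C9, C3 and C1. N6 carries a methyl group, C3 a chlorine, and C2 and C9 each a carbonyl oxygen, the one on C2 being O8. The right-hand side is two separate molecules: carbon monoxide, made of C2 and O8, and an open chain running N6, C1, C3, C9. N6-C2 and C2-C9 break, and no bond appears between atoms that stand apart on the left. N6-C1 rises to a double bond, which gives the imine end of the chain. C9-C3 rises to a double bond, which gives the ketene end. C3-C1 drops to a single bond. C2-O8, a double bond on the left, is a triple bond on the right. On the left-hand side the changed group sits directly on C1, an atom with two changing bonds, N6-C1 and C3-C1, and C1 is bonded to N6, one end of the broken N6-C2. On the right-hand side the group is on C1 in the open chain, and the carbon monoxide carries none of it.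

In the solvent model no structure is relaxed again: reactants and products stand as optimised in the gas phase; the level B3LYP-D3(BJ)/def2-SVP and electronic energy are common to the four reaction energies; one definition serves both members: right-hand side less left-hand side, taken between the separate, relaxed molecules of the two sides; reaction energies are ranked with their signs, the more negative being the lower, and not ranked at 1.0 kcal/mol or less apart.

The pentafluorophenyl member has a reaction energy of 43.8 kcal/mol in the gas phase, the tert-butyl member one of 48.0 kcal/mol: a difference of 4.2 kcal/mol, and the pentafluorophenyl member lies lower.

In a conductor-like polarizable continuum model of acetonitrile the reaction energy of the pentafluorophenyl member is 48.3 kcal/mol and that of the tert-butyl member 53.4 kcal/mol; the two differ by 5.1 kcal/mol, with the pentafluorophenyl member the lower.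

On paper, the tert-butyl member's reaction forwards and the pentafluorophenyl member's backwards add up to an exchange, whose energy is the tert-butyl member's reaction energy less the pentafluorophenyl member's.

From the gas phase to the conductor-like model of acetonitrile, +4.5 kcal/mol is the shift of the pentafluorophenyl member's reaction energy and +5.4 kcal/mol that of the tert-butyl member's; that takes the difference from +4.2 kcal/mol to +5.1 kcal/mol: a change of 0.9 kcal/mol.

The count for this class covers 252 pairs built from 158 reactions: a pair's difference changes by a median of 0.7 kcal/mol, against 4.5 kcal/mol for a reaction energy alone, both as sizes; in eight pairs out of ten the change is 1.5 kcal/mol or less; of 196 pairs with a lower member in the gas phase, that member is still the lower in the conductor-like model of acetonitrile in 174, the other one in 2, and the call is too close in 20; this pair was itself counted for the class.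

If a pair is a new one of this class, take the difference in the conductor-like model of acetonitrile to be its value in the gas phase: within 1.5 kcal/mol of that value eight times out of ten; of the 196 ranked pairs the ranking survives in 174; one reaction energy alone shifts by 4.5 kcal/mol in the median, at least double the 0.7 kcal/mol of a difference; agreement between the two settings is counted; the accuracy of the continuum model is a separate matter.

This pair: a change of 0.9 kcal/mol in the difference, within the 1.5 kcal/mol that covers eight pairs in ten; and the pentafluorophenyl member keeps the lower reaction energy from the gas phase to the conductor-like model of acetonitrile.

How often such an estimate holds was counted on some computed cases of the class; for further cases it may hold less often.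

B3LYP-D3(BJ)/def2-SVP puts the gas-phase reaction energies too high: on the same geometries ωB97M-V/def2-TZVP gives +33.5 kcal/mol for the pentafluorophenyl member and +38.8 kcal/mol for the tert-butyl member.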